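What can be read off the drawings before anything is computed? One partner, `C1CC1[N+:5](=[CH2:3])[O-:7]`, has a methylene end at C3, double-bonded to N5. N5 carries the cyclopropyl group and O7, and O7 bears the negative formal charge. The other partner, `Fc1cc(F)cc([C:9]#[CH:4])c1`, has a triple bond between C4 and C9. C9 carries the difluorophenyl ring, while C4 carries one hydrogen.

Which atoms have to meet? Two ends of one molecule must find two ends of the triple bond, and there are two ways of pairing them. Drawn for one of them, the reaction is `C1CC1[N+:5](=[CH2:3])[O-:7].Fc1cc(F)cc([C:9]#[CH:4])c1>>Fc1cc(F)cc([C:9]2=[CH:4][O:7][N:5](C3CC3)[CH2:3]2)c1`. On the path named substituted carbon at carbon, C3-C9 and O7-C4 form, giving `Fc1cc(F)cc([C:9]2=[CH:4][O:7][N:5](C3CC3)[CH2:3]2)c1`. On the path named substituted carbon at oxygen, C3-C4 and O7-C9 form, giving `Fc1cc(F)cc([C:9]2=[CH:4][CH2:3][N:5](C3CC3)[O:7]2)c1`. On both paths C3-N5 drops to a single bond. Either way a five-membered ring closes, with C4 and C9 left joined by a double bond. The drawn difference is this: C9, with its ring, ends up bonded to C3 on one path and to O7 on the other.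

What could one expect from this alone? The forecaster reasoned that the aryl ring would pull electron density out of the triple bond. It reasoned that the filled orbital of the nitrone should be largest on C3 (a mistake, as in a nitrone it is largest on the oxygen) and the empty orbital of the alkyne largest on C4. The forecaster argued that this should join C3 to C4 and O7 to C9. It reasoned that the oxygen should then meet the carbon made relatively positive by the ring, here mistaking C9 for the electrophilic carbon, which with an acceptor ring is the far one, C4. The forecaster expected that the substituted carbon at oxygen path would have the lower barrier, and it guessed the size of the gap.

Energies are given in electronic energy at ωB97M-V/def2-TZVP//B3LYP-D3(BJ)/def2-SVP in the gas phase and a barrier is counted from the separated molecules, unless something else is named. Concerning the order of the two barriers, the blind forecast that the substituted carbon at oxygen path would have the lower barrier holds: the barrier in electronic energy above the separated molecules at ωB97M-V/def2-TZVP//B3LYP-D3(BJ)/def2-SVP in the gas phase on the substituted carbon at oxygen path, 12.3 kcal/mol, is lower than that on the substituted carbon at carbon path, 13.4 kcal/mol. The blind forecast of 3.0 kcal/mol for the gap by which the substituted carbon at oxygen path would lie below the other, both barriers taken in electronic energy above the separated molecules at ωB97M-V/def2-TZVP//B3LYP-D3(BJ)/def2-SVP in the gas phase, came out 1.9 kcal/mol too large, which counts as a hit.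

What separates the two barriers, then? In the calculation, the barrier in electronic energy above the separated molecules at ωB97M-V/def2-TZVP//B3LYP-D3(BJ)/def2-SVP in the gas phase of the substituted carbon at oxygen path lies 1.1 kcal/mol below that of the substituted carbon at carbon path. The substituted carbon at oxygen path is favoured over the substituted carbon at carbon path, of the paths computed.

What do the two products come to? The ring holding C3-C9 comes with a reaction energy on the substituted carbon at carbon path of -51.9 kcal/mol in electronic energy between the separate, relaxed molecules of the two sides at ωB97M-V/def2-TZVP//B3LYP-D3(BJ)/def2-SVP in the gas phase. The ring holding C3-C4 comes with a reaction energy on the substituted carbon at oxygen path of -52.9 kcal/mol in electronic energy between the separate, relaxed molecules of the two sides at ωB97M-V/def2-TZVP//B3LYP-D3(BJ)/def2-SVP in the gas phase.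

Barriers leave a question open: how have the bonds come at each saddle point? By bond order is meant the Wiberg bond order in the IAO basis, by charge the IAO charge, at B3LYP-D3(BJ)/def2-SVP. At each transition state the reacting atoms form a ring of five atoms. How long are the new contacts? The optimised saddle point has 2.23 Å for C3-C9 and 1.99 Å for O7-C4 at the transition state of the substituted carbon at carbon path. How do these two bonds compare in progress? O7-C4 and C3-C9 are about equally far along at the transition state of the substituted carbon at carbon path. And the rival path? Here the structure shows 2.06 Å for C3-C4 and 2.35 Å for O7-C9 at the transition state of the substituted carbon at oxygen path. C3-C4 is further along than O7-C9 at the transition state of the substituted carbon at oxygen path. Where do the saddle points stand along their paths? The transition state is early in both paths.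

Is charge placed differently on the two paths? At the methylene end, the charge on C3 at the transition state of the substituted carbon at carbon path, -0.18 e, and that at the transition state of the substituted carbon at oxygen path, -0.19 e, are about the same. For the oxygen, the charge on O7 at the transition state of the substituted carbon at oxygen path, -0.45 e, is more negative than that at the transition state of the substituted carbon at carbon path, -0.41 e.

Does the comparison depend on the method? A last check is the method behind the geometries. The barrier in electronic energy above the separated molecules at B3LYP-D3(BJ)/def2-SVP in the gas phase on the substituted carbon at oxygen path, 6.3 kcal/mol, is lower than that on the substituted carbon at carbon path, 9.3 kcal/mol.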